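`C[C:9](=O)[OH:2].CC1C[CH:4]1C`

The ring of four reacting atoms at the saddle point, C4, C9, O2 and H4, belongs to this step: `C[C:9](=O)[OH:2].CC1C[CH:4]1C>>CC1C[C:4]1(C)[C:9](C)=O.[OH2:2]`. In the drawn structures, C9 is the carbonyl carbon of the acid and O2 its hydroxyl oxygen. C4 is a carbon of the three-membered ring, and it carries one methyl group and H4.

Which bonds change? C4-H4 breaks and C9-O2 breaks, while C4-C9 forms and H4-O2 forms. The acetyl group thus ends up on C4 of the intact three-membered ring, and O2 leaves with H4 as water.

Where were the structures found? The saddle point and the minima on both sides were optimised at B3LYP-D3(BJ)/def2-SVP in the gas phase. Every other level named below is a single point on those geometries.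

How high is the saddle point at the level of the geometries, and what separates the two sides of the equation? Barriers are counted from the separated molecules; unless something else is named they are given in electronic energy, in the gas phase, at B3LYP-D3(BJ)/def2-SVP. For this step the calculation arrives at a barrier in electronic energy above the separated molecules at B3LYP-D3(BJ)/def2-SVP in the gas phase that comes to 70.0 kcal/mol. Beside it stands a reaction energy of 13.3 kcal/mol in electronic energy between the separate, relaxed molecules of the two sides at B3LYP-D3(BJ)/def2-SVP in the gas phase.

What part of that barrier belongs to the dispersion term? At B3LYP-D3(BJ)/def2-SVP, in electronic energy, the D3(BJ) dispersion term lowers the barrier, counted from the separated molecules, by 7.6 kcal/mol. The single point that leaves this term out is B3LYP/def2-SVP, and what does it give for the same step? Here the step has a barrier in electronic energy above the separated molecules at B3LYP/def2-SVP//B3LYP-D3(BJ)/def2-SVP in the gas phase that comes to 77.7 kcal/mol. With it comes a reaction energy of 17.3 kcal/mol in electronic energy between the separate, relaxed molecules of the two sides at B3LYP/def2-SVP//B3LYP-D3(BJ)/def2-SVP in the gas phase.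

One question remains open: what does a level with another functional and another basis set give on these geometries? That level is M06-2X/def2-TZVP. On those geometries the calculation yields a barrier in electronic energy above the separated molecules at M06-2X/def2-TZVP//B3LYP-D3(BJ)/def2-SVP in the gas phase that comes to 74.9 kcal/mol. For the two sides of the equation it yields a reaction energy of 9.8 kcal/mol in electronic energy between the separate, relaxed molecules of the two sides at M06-2X/def2-TZVP//B3LYP-D3(BJ)/def2-SVP in the gas phase. Set against the level of the geometries, the step shows this shift: going from B3LYP-D3(BJ)/def2-SVP to M06-2X/def2-TZVP//B3LYP-D3(BJ)/def2-SVP, in electronic energy in the gas phase, raises the barrier, counted from the separated molecules, by 4.9 kcal/mol.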